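The bonds at stake can be read from `c12NC=NC[C@H](O)c2ncn1CCCC[C:9]1Cc2ccccc2C1.C(=O)([CH:1]=[CH2:5])OC>>C1[C:9](Cc2ccccc12)([CH2:5][CH:1]C(OC)=O)CCCCn1c2c(nc1)[C@H](CN=CN2)O`: C9-C5 forms, and C5-C1 becomes a single bond. As drawn, the step is an attack of a carbon radical on an alkene that carries an acceptor group. No bond is drawn as breaking.

The substrate carries a five-membered all-carbon ring fused to a benzene ring. C9 belongs to that ring and is drawn with three carbon neighbours: two ring methylene groups and the end of a four-carbon chain. That chain joins a ring nitrogen of a fused heterocycle bearing a hydroxyl group. In the methyl acrylate, C5 is the methylene end of the alkene, and C1 bears the ester group and one hydrogen. The new bond goes to C5; in the product, C1 is the carbon drawn as the radical centre, and C9 has four carbon neighbours.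

How far apart are C9 and C5 at the saddle, and how long is C5-C1 there? For the alkene, the computation returns C5-C1 at 1.33 Å at the start of the path. The optimised geometry places C9-C5 at 2.28 Å at the saddle, with C5-C1 measuring 1.36 Å in the transition structure. Next comes C9-C5 at 1.55 Å at the path's end, beside C5-C1 at 1.48 Å at the product end.

How high is the barrier, and where does the step finish? The source of both energies and geometries is OrbMol v2, a neural network potential. Throughout, the zero is the complex of the two partners, with gas-phase free energy (low modes treated after Grimme, 1 atm and 298 K). The calculation returns a barrier of 8.2 kcal/mol. For the step as a whole, there is a reaction energy that comes to -16.7 kcal/mol from the first minimum to the last. Only one starting arrangement and conformer of the partners was followed. The potential approximates ωB97M-V with def2-TZVPD.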